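For the step `[C@H]1(O)[C@H]2OCO[C@H]2[C@@H]([C@H](NC(/C(=C/c2[c:1]c(OC[CH:5]=[CH2:7])c(cc2)Cc2ccccc2)C)=O)[C@@H]1O)O>>C(=O)(N[C@@H]1[C@@H]([C@H]([C@@H]2[C@@H](OCO2)[C@@H]1O)O)O)/C(C)=C/c1[c:1]2[C@@H:5]([CH2:7])COc2c(cc1)Cc1ccccc1`, how long is the forming bond at the transition state, and how high does the barrier lie?

C1 is the radical carbon of the benzene ring. One ring neighbour bears the allyl ether oxygen, and the other bears the unsaturated amide side chain. The allyl group holds C5, the internal alkene carbon, joined to the oxygen through one methylene group, and C7, the terminal methylene. The bond that forms is C5-C1, and C7-C5 becomes a single bond. In the product, C7 carries the unpaired electron. As drawn, the step is a five-membered ring closure by an aryl radical onto an allyl group.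

From the structures one would expect a highly reactive radical, because its unpaired electron should sit in an in-plane orbital. The forecaster reasoned that trading the weak alkene pi bond for a carbon-carbon sigma bond would release much energy, so the transition state should come early. The forecaster judged that the main cost should be geometric, since the allyl ether would have to twist for the alkene to reach the radical orbital. The forming bond was expected to remain unfinished at the transition state, and the forecaster thought the tether should pull it slightly tighter.

The optimised transition state has C5-C1 of length 2.32 Å at the saddle point. The forecast of 2.31 Å for C5-C1 came out 0.01 Å too short. The closed ring has C5-C1 measuring 1.52 Å at the product end. The other bond to watch appears as C7-C5 at 1.32 Å in the path's first minimum, C7-C5 at 1.34 Å at the transition state and C7-C5 at 1.49 Å at the path's end.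

Now the energies: numbers mean gas-phase electronic energy, measured from the minimum at the start of the path. Both geometries and energies were computed with the neural network potential OrbMol v2. The calculation yields a barrier of 5.4 kcal/mol. The blind guess of 6.0 kcal/mol for the barrier was 0.6 kcal/mol too high. The step comes with a -31.9 kcal/mol reaction energy, between the path's two minima. The path began from one initial conformer. The potential aims to copy ωB97M-V in def2-TZVPD.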